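The forecaster had the two drawn structures, the list of bonds that change, and the name of the method. It had no geometry, no energy and no charge from the calculation.

The starting material is `C[C:1](=O)/[N+:3]([O-:9])=[N:2]\O`. Its acetyl carbon C1 is attached to N3, the nitrogen that carries the formal positive charge and the oxide oxygen O9. The neighbouring nitrogen N2 carries a hydroxyl group. In the product, `C[C:1](=O)[N:2](O)[N:3]=[O:9]`, the acetyl group is attached to N2, the hydroxyl group is still there, and N3 is drawn as a nitroso nitrogen. So C1-N3 breaks and N2-C1 forms, N2-N3 drops to a single bond and N3-O9 rises to a double bond, and the acetyl group moves from one nitrogen to its neighbour.

The forecaster pictured a bridged crossing point in which C1 would be bound partly to both nitrogens at once. It reasoned that the carbonyl group should help, since C1 could accept the lone pair of N2 while the carbonyl oxygen would take up negative character. The forecaster argued that the positive charge on N3 should weaken the bond to C1, and that O9 would take on double-bond character as N3 lets go. The forecaster thought that the migrating carbon should stand roughly midway between the two nitrogens, so that both partial bonds would be stretched to alike lengths. It expected the breaking bond to be slightly the shorter of the two, since it judged the product to be the more stable side. On the look of the crossing point the forecaster concluded that it would be central. For the height of the climb, the forecaster reasoned that a small ring at the crossing point should cost energy, and that an acyl group should migrate more readily than an alkyl group would.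

Now to what the calculation gives, beginning with geometry. The atoms C1, N2 and N3 make up the three-membered ring of the saddle point. In the starting material the optimised structure has C1-N3 measuring 1.54 Å at the reactant end of the path. At the top of the path the same bond appears as C1-N3 measuring 2.06 Å at the transition state. On that distance, the forecast of 1.85 Å for C1-N3 was 0.21 Å too short. The bond on the other side of the ring is found as N2-C1 measuring 2.24 Å, and the path ends with N2-C1 measuring 1.43 Å at the product end of the path. The blind forecast of 1.92 Å for N2-C1 at the transition state was 0.32 Å too short.

How far has each bond come at that point? A word on the bookkeeping: the charges are IAO charges and the bond orders are of Wiberg's kind, in the IAO basis, at B3LYP-D3(BJ)/def2-SVP. By that count C1-N3 has made 69% of its change in bond order at the transition state, while N2-C1 has made 22% of its change in bond order. On average the two forming and breaking bonds stand at 45% of their change in bond order. As to where the saddle point lies along the way, the blind forecast that the transition state would be central holds: the transition state is central.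

What remains is the energy. For the convention, the level is M06-2X/def2-TZVP//B3LYP-D3(BJ)/def2-SVP in the gas phase and the energies are given in electronic energy, unless something else is named; a barrier is counted from the minimum at the reactant end of the path. The two ends of the path are separated by a reaction energy of -6.5 kcal/mol in electronic energy between the minima at the two ends of the path at M06-2X/def2-TZVP//B3LYP-D3(BJ)/def2-SVP in the gas phase. Getting the acetyl group across takes a 43.1 kcal/mol barrier in electronic energy above the minimum at the reactant end of the path at M06-2X/def2-TZVP//B3LYP-D3(BJ)/def2-SVP in the gas phase. Set against this number, the blind forecast of 30.0 kcal/mol for the barrier in electronic energy above the minimum at the reactant end of the path at M06-2X/def2-TZVP//B3LYP-D3(BJ)/def2-SVP in the gas phase was 13.1 kcal/mol too low.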